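What could the forecaster see? Only the drawn structures, the list of changing bonds and the question put. No number of any calculation was at hand. The reactant is `C=[C:2](O/[C:3](C)=[CH:8]\C)[NH2:7]` and the product is `C=[C:2]1O[C:3]1(C)[CH:8](C)[NH2:7]`.

What do the drawings alone say? In the reactant, N7 is bonded to C2, and an oxygen atom links C2 to C3. In the product, C2, the oxygen and C3 make a three-membered ring, and N7 is bonded to C8. So C2-C3 forms, N7-C8 forms and C2-N7 breaks. The double bond C3-C8 drops to a single bond. The four reacting atoms C2, C3, C8 and N7 make a ring of four at the transition state.

How high did the forecaster put the barrier? The forecaster judged the amino group a poor leaving group from C2. It reasoned that the product ring with its exocyclic double bond should be a high-energy species. The forecaster concluded that the framework would have to deform a good deal before any new bond could take shape. From this a high barrier was expected.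

Which lengths did it picture at the transition state? The forecaster pictured C2-C3 as only partly made. It thought that C2-N7 would be stretched a long distance but not yet gone, with the nitrogen bridging toward C8.

Where did it place the transition state? The forecaster reasoned that the lone pair of the nitrogen would be needed to keep the group attached as it shifts. It inferred that the nitrogen bonds being made and lost should be about equally advanced. A central transition state was therefore expected.

The saddle point and the energies are the RGD1 data set's: electronic energies at B3LYP-D3/TZVP in the gas phase, each side as the set optimised it. The set assigned the saddle point to this reaction with a trained classifier and reports no path followed from it at a DFT level. Bond orders (Wiberg, IAO basis) and IAO charges are ours, at B3LYP-D3(BJ)/def2-SVP on the set's geometries.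

What does the saddle point look like? The calculation gives 1.66 Å for C2-C3 and 1.81 Å for N7-C8 and 1.53 Å for C2-N7 at the transition state. On the two nitrogen bonds: C2-N7 at the transition state, 1.53 Å, is shorter than N7-C8, 1.81 Å. The bond orders tell how much each bond has changed: C2-C3 stands at 57% of its change in bond order at the transition state, N7-C8 stands at 60% of its change in bond order, and C2-N7 stands at 26% of its change in bond order. The two nitrogen bonds are thus less equally advanced than the forecaster expected, with the making of N7-C8 ahead of the breaking of C2-N7. Over the set, on average the three forming and breaking bonds stand at 48% of their change in bond order.

What are the energies? The calculation gives an 84.8 kcal/mol barrier above the reactant. Beside it stands a reaction energy that comes to 17.4 kcal/mol. For the way back there is a reverse barrier above the product that comes to 67.3 kcal/mol.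

What became of each item? On the barrier: the blind forecast of 58.0 kcal/mol for the barrier lies 26.8 kcal/mol under the calculated value. On the new carbon-carbon bond: the blind forecast of 2.05 Å for C2-C3 at the transition state is 0.39 Å longer than the calculated value. On the carbon-nitrogen bond that breaks: the forecast of 2.10 Å for C2-N7 is 0.57 Å longer than the calculated value. On the position of the saddle point: the blind forecast that the transition state would be central holds: this is a central transition state.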